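The bonds that have to break in `Brc1ccc([C:4]2(c3ccc(Br)cc3)[N:2]=[N:8][CH2:7][S:9]2)cc1>>Brc1ccc([C-:4](c2ccc(Br)cc2)[S+:9]=[CH2:7])cc1.[N:2]#[N:8]` are C7-N8 and N2-C4, and no bond forms between atoms that are apart in the reactant. As drawn, from left to right, this step is a loss of dinitrogen from a 2,5-dihydro-1,3,4-thiadiazole to a reactive thiocarbonyl ylide, which goes on to a thiirane in the Barton-Kellogg olefination. The reactant is a neutral five-membered ring of one sulfur, two nitrogens and two carbons, and it bears no formal charge. C4 is bonded to N2 and S9 and carries two para-bromophenyl groups. C7 is a methylene carbon between N8 and S9, and S9 is thus the ring atom bonded to both carbons. N2 and N8 share a double bond and bear no hydrogen. The two breaking bonds lie at either end of this nitrogen pair, C7-N8 at N8 and N2-C4 at N2, and each nitrogen is left with no bond to carbon. Two molecules stand on the product side. One is dinitrogen, in which N8-N2 rises to a triple bond and each nitrogen has the other as its sole partner. The other is an open chain of three heavy atoms, with sulfur in the middle and C4 and C7 at the ends. In this chain, C7-S9 rises to a double bond, and S9 is the sole heavy-atom neighbour of C7. C4 has three neighbours, S9 and one ring carbon of each para-bromophenyl group, and it bears a formal negative charge. S9 bears a formal positive charge, and the ylide is neutral overall. By reaction energy is meant the difference between the separate, relaxed molecules of the two sides; one set of geometries, optimised at B3LYP-D3(BJ)/def2-SVP, serves both levels; the energies are electronic, in the gas phase. This step's reaction energy reads -3.9 kcal/mol at M06-2X/def2-TZVP and 0.3 kcal/mol at ωB97M-V/def2-TZVP, a shift of +4.2 kcal/mol; so the reaction energy changes sign with the level. Among the 31 steps counted for this class, shifts run from +2.2 kcal/mol to +4.1 kcal/mol in eight cases of ten, with a median of +3.5 kcal/mol; this step, one of those counted, lies over that span. With a further step of this class in hand, the estimate of the reaction energy at ωB97M-V/def2-TZVP is the value at M06-2X/def2-TZVP plus 3.5 kcal/mol, allowing 1.3 kcal/mol, that span's farthest reach from its median; the margin tells how well the one level can stand in for the other in this class, not how accurate either is. On this step: -3.9 kcal/mol plus 3.5 kcal/mol gives -0.4 kcal/mol, where ωB97M-V/def2-TZVP gives 0.3 kcal/mol; the two values lie 0.7 kcal/mol apart, inside the margin; since the margin is the span's longer side, a step beyond the end nearer the median can still lie inside it.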